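A synthetic chemist starts with the drawings. `O=[S@@:4]1[CH2:1][CH:8]=[CH:3][CH2:9][O:5]1` is a six-membered ring of S4, C1, C8, C3, C9 and O5, with a double bond between C8 and C3. S4 carries a second oxygen outside the ring, and C1 and C9 are methylene carbons, one bound to S4 and the other to O5. `O=[S@:4]1[CH2:1][C:8](c2ccc(Br)cc2)=[CH:3][CH2:9][O:5]1` is the same ring with a 4-bromophenyl group on C8, where the hydrogen member has hydrogen. Both rings lose sulfur dioxide in the same step: C1-S4 breaks and C9-O5 breaks. C1-C8 and C3-C9 rise to double bonds, C8-C3 drops to a single bond, and O5-S4 rises to a double bond. The varied group therefore sits on a carbon that makes and breaks no bond as drawn, next to C1, where a bond breaks.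

The forecaster reasoned that the aryl ring would gain nothing special in the reactant. The forecaster argued that in the transition state the aryl ring could stabilize the spreading pi system around C8. It reasoned, mistakenly, that any charge or radical-like character growing at C1 would be benzylic in character; C1 is allylic but not benzylic, since the aryl ring sits on C8. The forecaster thought the remote bromine would change this picture only slightly. The forecaster concluded that the 4-bromophenyl member would have the lower barrier, and it guessed a size for the gap.

Barriers are counted from the reactant at its lowest located minimum; unless something else is named they are given in electronic energy, in the gas phase, at ωB97M-V/def2-TZVP//B3LYP-D3(BJ)/def2-SVP. The blind forecast that the 4-bromophenyl member would have the lower barrier holds: the barrier in electronic energy above the reactant at its lowest located minimum at ωB97M-V/def2-TZVP//B3LYP-D3(BJ)/def2-SVP in the gas phase for the hydrogen member, 26.0 kcal/mol, is higher than that for the 4-bromophenyl member, 23.1 kcal/mol. For the size of the gap, the blind forecast of 2.0 kcal/mol for the gap by which the 4-bromophenyl member would lie below the other, both barriers taken in electronic energy above the reactant at its lowest located minimum at ωB97M-V/def2-TZVP//B3LYP-D3(BJ)/def2-SVP in the gas phase, came out 0.9 kcal/mol too small, which counts as a hit. The barrier in electronic energy above the reactant at its lowest located minimum at ωB97M-V/def2-TZVP//B3LYP-D3(BJ)/def2-SVP in the gas phase of the 4-bromophenyl member lies 2.9 kcal/mol below that of the hydrogen member.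

Now for the transition states, where the reacting atoms form a ring of six atoms, endo in both members. Bond orders are Wiberg bond orders in the IAO basis, at B3LYP-D3(BJ)/def2-SVP. The neighbour of the varied carbon is C1, and the bond to ask about is C1-S4, along with the mean of the two breaking bonds. The two members are about the same in the mean share of their change in bond order that the two breaking bonds have made and the share of its change in bond order that C1-S4 has made, all at the transition state. The other breaking bond is C9-O5, between the methylene carbon and the ring oxygen. The share of its change in bond order that C9-O5 has made at the transition state of the hydrogen member, 57%, is smaller than that at the transition state of the 4-bromophenyl member, 63%. How evenly do the two breaking bonds move? The synchronicity at the transition state of the hydrogen member, 0.99, is larger than that at the transition state of the 4-bromophenyl member, 0.90. As for the place of the saddle point on the path, the transition state is central in both members.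

At the end of the step stand sulfur dioxide and the diene, `C=CC=C` or `C=CC(=C)c1ccc(Br)cc1`. The reaction energy in electronic energy between the separate, relaxed molecules of the two sides at ωB97M-V/def2-TZVP//B3LYP-D3(BJ)/def2-SVP in the gas phase for the hydrogen member, 8.8 kcal/mol, is lower than that for the 4-bromophenyl member, 9.9 kcal/mol. Last comes the pair of barriers from the geometry level itself: the barrier in electronic energy above the reactant at its lowest located minimum at B3LYP-D3(BJ)/def2-SVP in the gas phase for the hydrogen member, 21.5 kcal/mol, is higher than that for the 4-bromophenyl member, 18.8 kcal/mol.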